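Which groups sit on the reacting atoms? The reaction as drawn is `C[S@@:4](=[O:1])[S:9][CH:2](c1cccnc1)c1cccnc1>>C[S:4][OH:1].c1cncc([C:2](c2cccnc2)=[S:9])c1`. On the left, C2 bears H2, S9 and two pyridine rings, each joined through the ring carbon meta to its nitrogen. S9 links C2 to S4. S4 bears a methyl group and O1, which is drawn with a double bond to it, and S4 is drawn as a stereocentre.

The step drawn here, read from left to right, is a syn elimination of a thiosulfinate over five centres, giving a thiocarbonyl compound and a sulfenic acid.

What are the molecules on each side? The left side is one molecule, the thiosulfinate, in which the two sulfur atoms are joined directly to each other. The right side holds two molecules. One is the sulfenic acid, where S4 carries the methyl group and O1, and O1 carries the former H2. The other is the thiocarbonyl compound, where C2 bears both pyridine rings and S9.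

Which bonds are new, and which are gone? H2-O1 forms. H2-C2 breaks, and S9-S4 breaks. H2 passes from C2 to O1. C2-S9 rises to a double bond. S4-O1 drops to a single bond.

What does each reacting atom have as neighbours on the two sides? C2 has four neighbours on the left and three on the right. S9 is bonded to two atoms on the left and to C2 alone on the right. S4 is bonded to three atoms on the left and two on the right, and the stereocentre drawn there is gone. O1 is bonded to S4 alone on the left and to S4 and the former H2 on the right.

A reaction energy is the difference between the separate, relaxed molecules of the two sides; one set of geometries, optimised at B3LYP-D3(BJ)/def2-SVP, serves both levels; the energies are electronic, in the gas phase.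

The reaction energy of this step is 8.6 kcal/mol at B3LYP-D3(BJ)/def2-SVP, 15.1 kcal/mol at ωB97M-V/def2-TZVP; that is a shift of +6.5 kcal/mol.

For this class (96 counted steps), the shift has a median of +4.5 kcal/mol, eight of ten from +2.8 kcal/mol to +6.2 kcal/mol; this step is not among those counted; it lies over that span.

For a further step in this class, add 4.5 kcal/mol to the value at B3LYP-D3(BJ)/def2-SVP, and the result estimates that step's reaction energy at ωB97M-V/def2-TZVP, give or take 1.7 kcal/mol (how far that span reaches from its median); the margin is on the shift between the two levels alone, not on how accurate either level is.

For this step the rule yields 8.6 kcal/mol plus 4.5 kcal/mol, that is 13.1 kcal/mol, against 15.1 kcal/mol at ωB97M-V/def2-TZVP, 2.0 kcal/mol away, outside the margin; taken over unchanged, the value at B3LYP-D3(BJ)/def2-SVP would lie 6.5 kcal/mol from the one at ωB97M-V/def2-TZVP.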